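I look at the ring as drawn: `CC(C)O[C:9]1=[CH:7][C:2](C)(C)[S:6][CH:5]=[CH:1]1`. It has six ring atoms, one of them sulfur. C2 carries two methyl groups and is bonded to S6. C9 carries the isopropoxy group. C9 stands next to C7 and C1. Now the partner: `C[C:2]1(C)[CH:7]=[C:9](c2cc(F)cc(F)c2)[CH:1]=[CH:5][S:6]1`. The labels sit in the same places, and C9 carries a 3,5-difluorophenyl group. That is the one change.

Next I write out the step: `CC(C)O[C:9]1=[CH:7][C:2](C)(C)[S:6][CH:5]=[CH:1]1>>CC(C)O/[C:9]([CH:7]=[C:2](C)C)=[CH:1]/[CH:5]=[S:6]`. I read the bonds off the drawing. S6-C2 breaks, and the ring opens. S6-C5 rises to a double bond. C2-C7 rises to a double bond. C9-C1 rises to a double bond. C7-C9 drops to a single bond. C1-C5 drops to a single bond. C9 sits two bonds from C2 and three bonds from S6.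

What should the change do to the barrier? The forecaster reasoned that the oxygen of the isopropoxy group would push lone-pair density through C1 toward the forming thiocarbonyl at C5. It thought that this push would already act at the transition state. It expected the closed reactant to profit less from the same oxygen. The forecaster judged the 3,5-difluorophenyl group to be close to neutral. It expected the isopropoxy member to have the lower barrier, and it guessed a definite gap between the two.

Barriers are counted from the reactant at its lowest located minimum; unless something else is named they are given in electronic energy, in the gas phase, at ωB97M-V/def2-TZVP//B3LYP-D3(BJ)/def2-SVP. The blind forecast that the isopropoxy member would have the lower barrier holds: the barrier in electronic energy above the reactant at its lowest located minimum at ωB97M-V/def2-TZVP//B3LYP-D3(BJ)/def2-SVP in the gas phase for the isopropoxy member, 26.6 kcal/mol, is lower than that for the 3,5-difluorophenyl member, 30.2 kcal/mol. For the size of the gap, the blind forecast of 2.5 kcal/mol for the gap by which the isopropoxy member would lie below the other, both barriers taken in electronic energy above the reactant at its lowest located minimum at ωB97M-V/def2-TZVP//B3LYP-D3(BJ)/def2-SVP in the gas phase, came out 1.1 kcal/mol too small, which counts as a hit. Written as one difference from member to member, the barrier in electronic energy above the reactant at its lowest located minimum at ωB97M-V/def2-TZVP//B3LYP-D3(BJ)/def2-SVP in the gas phase of the isopropoxy member lies 3.6 kcal/mol below that of the 3,5-difluorophenyl member.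

Now I go to each member's transition state. The bond orders are of Wiberg's kind, in the IAO basis, at B3LYP-D3(BJ)/def2-SVP. The next bond to ask about is S6-C2, the one bond that breaks. I want its length in each member. S6-C2 at the transition state of the 3,5-difluorophenyl member, 2.63 Å, is longer than that bond at the transition state of the isopropoxy member, 2.59 Å. How far has it come in each? The share of its change in bond order that S6-C2 has made at the transition state of the 3,5-difluorophenyl member, 73%, and that at the transition state of the isopropoxy member, 70%, are about the same. I keep that finding as it stands. Where does each saddle point sit on the path? The transition state is late in both members.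

Then I ask where the step ends. Both products are drawn open, with the sulfur at the chain end. The reaction energy in electronic energy between the reactant and the product, each at its lowest located minimum at ωB97M-V/def2-TZVP//B3LYP-D3(BJ)/def2-SVP in the gas phase for the 3,5-difluorophenyl member, 18.0 kcal/mol, is higher than that for the isopropoxy member, 13.9 kcal/mol. One last pair of barriers remains. The barrier in electronic energy above the reactant at its lowest located minimum at B3LYP-D3(BJ)/def2-SVP in the gas phase for the isopropoxy member, 18.2 kcal/mol, is lower than that for the 3,5-difluorophenyl member, 21.6 kcal/mol.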